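Start with what the drawing shows. The reactant `O[c:6]1[n:9]o[cH:1][cH:8]1` is a five-membered ring. C6 carries a hydroxyl group and is bonded to N9 and to C8. N9 is bonded to the ring oxygen, and that oxygen is bonded to C1. C1 and C8 each carry one hydrogen and are neighbours. In the product `O[C:6]1=[CH:8][C@@H:1]2O[N:9]12` the same atoms are there, but N9 and C1, which stood across the ring oxygen from one another, are now joined directly. N9-C1 forms, so a three-membered ring of N9, C1 and the oxygen appears, sharing the N9-C1 edge with a four-membered ring of N9, C6, C8 and C1. Within that four-membered ring the double bond is drawn between C6 and C8.

What has to be known before any energy is quoted? From where it is counted and with what method the structures were found: barriers are counted from the minimum at the reactant end of the path; unless something else is named they are given in electronic energy, in the gas phase, at B3LYP-D3(BJ)/def2-SVP. The saddle point and the minima on both sides were optimised at that level, and every other level is a single point on those structures.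

How high is the climb to the saddle point, and how does the number read at each of the other levels? Taking the levels one by one, the barrier in electronic energy above the minimum at the reactant end of the path in the gas phase, always with the saddle point and the minima on both sides as optimised at B3LYP-D3(BJ)/def2-SVP, comes to 96.8 kcal/mol at B3LYP-D3(BJ)/def2-SVP, 96.3 kcal/mol at B3LYP/def2-SVP, 94.4 kcal/mol at M06-2X/def2-TZVP and 93.1 kcal/mol at ωB97M-V/def2-TZVP.

What does the product end of the path cost? At the level of the geometries the calculation gives a 73.4 kcal/mol reaction energy in electronic energy between the minima at the two ends of the path at B3LYP-D3(BJ)/def2-SVP in the gas phase. Leaving out the dispersion term yields a 72.8 kcal/mol reaction energy in electronic energy between the minima at the two ends of the path at B3LYP/def2-SVP//B3LYP-D3(BJ)/def2-SVP in the gas phase. Next comes a 68.5 kcal/mol reaction energy in electronic energy between the minima at the two ends of the path at M06-2X/def2-TZVP//B3LYP-D3(BJ)/def2-SVP in the gas phase. The fourth value is a 68.7 kcal/mol reaction energy in electronic energy between the minima at the two ends of the path at ωB97M-V/def2-TZVP//B3LYP-D3(BJ)/def2-SVP in the gas phase.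

How far does each barrier stand from that of the geometry's own level? Going through them in the same order, in electronic energy in the gas phase, the change from B3LYP-D3(BJ)/def2-SVP to B3LYP/def2-SVP//B3LYP-D3(BJ)/def2-SVP moves the barrier, counted from the minimum at the reactant end of the path, by 0.5 kcal/mol, which counts as about the same. In electronic energy in the gas phase, the change from B3LYP-D3(BJ)/def2-SVP to M06-2X/def2-TZVP//B3LYP-D3(BJ)/def2-SVP lowers the barrier, counted from the minimum at the reactant end of the path, by 2.4 kcal/mol. In electronic energy in the gas phase, the change from B3LYP-D3(BJ)/def2-SVP to ωB97M-V/def2-TZVP//B3LYP-D3(BJ)/def2-SVP lowers the barrier, counted from the minimum at the reactant end of the path, by 3.7 kcal/mol.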